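Let us put the reaction on the board: `CC[N:4]=[N+:3]=[N-:5].CCO[C:9](C)=[CH2:2]>>CCO[C@@:9]1(C)[N:4](CC)[N:3]=[N:5][CH2:2]1`. The azide `CC[N:4]=[N+:3]=[N-:5]` carries its ethyl group on N4, and N5 stands bare at the other end of the chain of three nitrogens. In the partner `[CH2:2]=[C:9](C)OCC`, C9 bears a methyl group and an ethoxy group, while C2 is a plain methylene end. N4-C9 forms, N5-C2 forms, and a ring of five atoms closes. Now we rub out one group. In `[CH2:2]=[C:9](C)C=O` a formyl group takes the place of the ethoxy group, and everything else on the board stays. The change sits directly on C9, an atom that gains a bond.

What should that one change do to the barrier? The forecaster reasoned from the structures alone that an alkyl azide would pair best with an alkene offering a low-lying empty orbital. The forecaster argued that the formyl group would pull electron density out of the double bond and lower that orbital. It reasoned that the ethoxy group would raise the alkene's filled orbital instead, and that this pairing would be the weaker one for an alkyl azide. It thought that the ethoxy member would also have to give up some conjugation between oxygen and the double bond. The forecaster judged that two things would work against the formyl member. It expected the polarization of the alkene to disfavor the demanded orientation. It reasoned, mistakenly, that the s-trans arrangement would let the formyl group communicate poorly with the forming bonds, when in fact an s-trans formyl group stays conjugated with the reacting double bond. The forecaster concluded that these would eat into the electronic advantage and would leave it in place. The forecaster expected the formyl member to have the lower barrier, and it guessed a size for the gap.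

The setting, unless another is named: electronic energy, ωB97M-V/def2-TZVP//B3LYP-D3(BJ)/def2-SVP, the gas phase, with a barrier measured from the separated molecules. The blind forecast that the formyl member would have the lower barrier holds: the barrier in electronic energy above the separated molecules at ωB97M-V/def2-TZVP//B3LYP-D3(BJ)/def2-SVP in the gas phase for the formyl member, 17.8 kcal/mol, is lower than that for the ethoxy member, 21.5 kcal/mol. As for the size, the blind forecast of 2.0 kcal/mol for the gap by which the formyl member would lie below the other, both barriers taken in electronic energy above the separated molecules at ωB97M-V/def2-TZVP//B3LYP-D3(BJ)/def2-SVP in the gas phase, came out 1.7 kcal/mol too small, which counts as a hit. From one member to the other, the barrier in electronic energy above the separated molecules at ωB97M-V/def2-TZVP//B3LYP-D3(BJ)/def2-SVP in the gas phase of the ethoxy member lies 3.7 kcal/mol above that of the formyl member.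

Now we look at the two transition states, and we start at the atom that carries the change. That atom is C9, and the bond there is N4-C9. N4-C9 at the transition state of the formyl member, 2.18 Å, is shorter than that bond at the transition state of the ethoxy member, 2.26 Å. Bond orders are Wiberg bond orders in the IAO basis, at B3LYP-D3(BJ)/def2-SVP. Counted that way, N4-C9 stands at 30% of its change in bond order at the transition state of the formyl member, and N4-C9 stands at 25% of its change in bond order at the transition state of the ethoxy member.

We move to the methylene end, where N5-C2 closes the ring. N5-C2 at the transition state of the ethoxy member, 2.06 Å, is longer than that bond at the transition state of the formyl member, 2.02 Å, and the share of its change in bond order that N5-C2 has made at the transition state of the formyl member, 45%, and that at the transition state of the ethoxy member, 42%, are about the same.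

Now we hold each structure on its own and set its two new bonds side by side. N5-C2 at the transition state of the formyl member, 2.02 Å, is shorter than N4-C9, 2.18 Å. N5-C2 at the transition state of the ethoxy member, 2.06 Å, is shorter than N4-C9, 2.26 Å, and N5-C2 is further along than N4-C9 at the transition state of the ethoxy member. Along the path as a whole, the transition state is early in both members.

Now the other end of the step, the finished rings. The reaction energy in electronic energy between the separate, relaxed molecules of the two sides at ωB97M-V/def2-TZVP//B3LYP-D3(BJ)/def2-SVP in the gas phase for the formyl member, -27.9 kcal/mol, is higher than that for the ethoxy member, -31.1 kcal/mol.

Back to the saddle points, with one question left. Does the N4-C9 distance at the transition state go along with the barrier here?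

In this pair the lower barrier in electronic energy above the separated molecules at ωB97M-V/def2-TZVP//B3LYP-D3(BJ)/def2-SVP in the gas phase goes with the shorter N4-C9 distance at the transition state.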